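Question: for the addition of `[CH2:5]=[CH:9][CH:7]=[CH2:4]` to `CC(=O)/[CH:3]=[CH:2]/C(F)(F)F`, how high is the barrier, and by how much does the number differ from one level of theory to another?

Two new bonds are needed: C5-C3 forms and C4-C2 forms. No bond of the starting molecules breaks outright. In the labelled reaction `[CH2:5]=[CH:9][CH:7]=[CH2:4].CC(=O)/[CH:3]=[CH:2]/C(F)(F)F>>CC(=O)[C@H:3]1[CH2:5][CH:9]=[CH:7][CH2:4][C@@H:2]1C(F)(F)F`, C5 and C4 are the two methylene ends of the four-carbon chain, while C3 carries the acetyl group and C2 the trifluoromethyl group. As the ends are tied, C5-C9 drops to a single bond, C7-C4 drops to a single bond, C3-C2 drops to a single bond, and C9-C7 rises to a double bond. The product `CC(=O)[C@H]1CC=CC[C@@H]1C(F)(F)F` is a cyclohexene with the acetyl and trifluoromethyl groups on neighbouring ring carbons.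

At the saddle point the reacting atoms form a ring of six atoms, with the four-carbon partner s-cis and the approach exo. This saddle point and the minima on both sides were optimised at B3LYP-D3(BJ)/def2-SVP in the gas phase; every other level named below is a single point on those geometries.

How high is the barrier at the geometry's own level? The convention comes before any energy: barriers are counted from the separated molecules; unless something else is named they are given in electronic energy, in the gas phase, at B3LYP-D3(BJ)/def2-SVP. The optimisation level yields a barrier in electronic energy above the separated molecules at B3LYP-D3(BJ)/def2-SVP in the gas phase that comes to 6.6 kcal/mol. Beside it stands a reaction energy in electronic energy between the separate, relaxed molecules of the two sides at B3LYP-D3(BJ)/def2-SVP in the gas phase that comes to -49.2 kcal/mol.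

What remains of that barrier once the dispersion term is left out? The calculation then finds a barrier in electronic energy above the separated molecules at B3LYP/def2-SVP//B3LYP-D3(BJ)/def2-SVP in the gas phase that comes to 17.2 kcal/mol. Stated as a shift, at B3LYP-D3(BJ)/def2-SVP, in electronic energy, the D3(BJ) dispersion term lowers the barrier, counted from the separated molecules, by 10.6 kcal/mol.

What does the other basis set give with the first functional kept? On those geometries the result is a barrier in electronic energy above the separated molecules at B3LYP-D3(BJ)/def2-TZVP//B3LYP-D3(BJ)/def2-SVP in the gas phase that comes to 11.3 kcal/mol. Against the starting value, in electronic energy in the gas phase, the change from B3LYP-D3(BJ)/def2-SVP to B3LYP-D3(BJ)/def2-TZVP//B3LYP-D3(BJ)/def2-SVP raises the barrier, counted from the separated molecules, by 4.7 kcal/mol. The energy of reaction is here a reaction energy in electronic energy between the separate, relaxed molecules of the two sides at B3LYP-D3(BJ)/def2-TZVP//B3LYP-D3(BJ)/def2-SVP in the gas phase that comes to -40.0 kcal/mol.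

Next come the two levels built on the second functional. For the one that shares the basis set of the geometry, in electronic energy in the gas phase, the change from B3LYP-D3(BJ)/def2-SVP to PBE0-D3(BJ)/def2-SVP//B3LYP-D3(BJ)/def2-SVP lowers the barrier, counted from the separated molecules, by 1.7 kcal/mol. For its partner, in electronic energy in the gas phase, the change from B3LYP-D3(BJ)/def2-SVP to PBE0-D3(BJ)/def2-TZVP//B3LYP-D3(BJ)/def2-SVP raises the barrier, counted from the separated molecules, by 1.9 kcal/mol.

The third functional closes the series. On the same geometries it returns a barrier in electronic energy above the separated molecules at M06-2X/def2-TZVP//B3LYP-D3(BJ)/def2-SVP in the gas phase that comes to 12.3 kcal/mol. Its reaction energy is a reaction energy in electronic energy between the separate, relaxed molecules of the two sides at M06-2X/def2-TZVP//B3LYP-D3(BJ)/def2-SVP in the gas phase that comes to -48.4 kcal/mol. Set against the geometry's own level, in electronic energy in the gas phase, the change from B3LYP-D3(BJ)/def2-SVP to M06-2X/def2-TZVP//B3LYP-D3(BJ)/def2-SVP raises the barrier, counted from the separated molecules, by 5.7 kcal/mol.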